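`C[C:4](C)=[N+:7](C(F)F)[B-:9](F)(F)[CH2:5][CH:3]=[CH2:2]`

Boron B9 carries two fluorines and an allyl group, joined through C5, and it is bonded to N7. N7 carries a difluoromethyl group and is double-bonded to C4, which carries two methyl groups. As drawn, N7 has the formal positive charge and B9 the formal negative charge. The far end of the allyl group is the alkene carbon C2.

`C[C:4](C)=[N+:7](C(F)F)[B-:9](F)(F)[CH2:5][CH:3]=[CH2:2]>>C[C:4](C)([CH2:2][CH:3]=[CH2:5])[N:7](C(F)F)[B:9](F)F`

As drawn, from left to right, this step is a transfer of the allyl group from boron to the imine carbon within the adduct of an allylborane with an imine, over a ring of six, giving an aminoborane.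

Which bonds must change? C2-C4 forms and C5-B9 breaks. C3-C5 rises to a double bond, C2-C3 drops to a single bond, and N7-C4 drops to a single bond. The six reacting atoms, C2, C3, C5, B9, N7 and C4, lie at the saddle point roughly as in the boat form of cyclohexane.

How high is that saddle point, and what does a figure for it mean? Unless the sentence names something else, read every energy as electronic energy at ωB97M-V/def2-TZVP on geometries from B3LYP-D3(BJ)/def2-SVP in the gas phase and every barrier as measured from the reactant at its lowest located minimum. On this footing the step has an 18.3 kcal/mol barrier above the reactant at its lowest located minimum, in electronic energy at ωB97M-V/def2-TZVP//B3LYP-D3(BJ)/def2-SVP in the gas phase.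

What happens as the bare electronic energy gives way to other kinds of energy? The first addition is the zero-point energy, and the step then has a 19.1 kcal/mol barrier above the reactant at its lowest located minimum, in electronic energy with zero-point energy at ωB97M-V/def2-TZVP//B3LYP-D3(BJ)/def2-SVP in the gas phase. Next comes a 17.9 kcal/mol barrier above the reactant at its lowest located minimum, in enthalpy at ωB97M-V/def2-TZVP//B3LYP-D3(BJ)/def2-SVP in the gas phase. The free energy brings a 21.5 kcal/mol barrier above the reactant at its lowest located minimum, in free energy (harmonic, 1 atm) at ωB97M-V/def2-TZVP//B3LYP-D3(BJ)/def2-SVP in the gas phase.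

How are the soft vibrations treated? The treatment of low modes after Grimme gives each vibration an entropy between that of a harmonic oscillator and that of a free rotor, closer to the rotor the softer the vibration, while zero-point energy and enthalpy stay harmonic. With it the step has a 20.8 kcal/mol barrier above the reactant at its lowest located minimum, in free energy (low modes after Grimme, 1 atm) at ωB97M-V/def2-TZVP//B3LYP-D3(BJ)/def2-SVP in the gas phase.

What does the standard state do? The harmonic treatment gives a 21.5 kcal/mol barrier above the reactant at its lowest located minimum, in free energy (harmonic, 1 M) at ωB97M-V/def2-TZVP//B3LYP-D3(BJ)/def2-SVP in the gas phase. The treatment of low modes gives a 20.8 kcal/mol barrier above the reactant at its lowest located minimum, in free energy (low modes after Grimme, 1 M) at ωB97M-V/def2-TZVP//B3LYP-D3(BJ)/def2-SVP in the gas phase.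

From where is the barrier counted? The minimum at the reactant end of the path is a starting point of its own, and from it the calculation gives a 17.7 kcal/mol barrier above the minimum at the reactant end of the path, in electronic energy at ωB97M-V/def2-TZVP//B3LYP-D3(BJ)/def2-SVP in the gas phase.

Where does the step lead? The step carries a reaction energy of -19.5 kcal/mol between the minima at the two ends of the path, in electronic energy at B3LYP-D3(BJ)/def2-SVP in the gas phase. It also carries a reaction energy of -20.9 kcal/mol between the minima at the two ends of the path, in electronic energy at ωB97M-V/def2-TZVP//B3LYP-D3(BJ)/def2-SVP in the gas phase.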